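In `CC(C)Cc1cccc(-[c:8]2[n:4][s:2][c:7](=O)[o:6]2)c1>>CC(C)Cc1cccc([C:8]#[N+:4][S-:2])c1.O=[C:7]=[O:6]` the bonds that have to be broken are C8-O6 and S2-C7, and the bonds that gain order are C8-N4 and C7-O6. The step drawn here, read from left to right, is a loss of carbon dioxide from a 1,3,4-oxathiazol-2-one to a nitrile sulfide. The reactant `CC(C)Cc1cccc(-c2nsc(=O)o2)c1` is a five-membered heterocycle holding three different heteroatoms, oxygen, nitrogen and sulfur. It is drawn with an exocyclic carbonyl group and is joined through a single bond to a benzene ring. That benzene ring carries an isobutyl group meta to the heterocycle. No atom of the reactant bears a formal charge as drawn.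

Read round the heterocycle, the atoms run C8, N4, S2, C7, O6 and back to C8. C8 bears the aryl group and stands between N4 and O6. C7 bears the carbonyl oxygen and stands between S2 and O6. N4, S2 and O6 carry no substituent. Cutting the two bonds named above divides the ring into a two-atom fragment, C7 and O6, and a three-atom fragment, C8, N4 and S2. One molecule thus gives two, and every bond in the products joins atoms already bonded in the reactant.

The two-atom fragment, with the carbonyl oxygen, leaves as `O=[C:7]=[O:6]`, in which C7 has a double bond to each oxygen. In `CC(C)Cc1cccc([C:8]#[N+:4][S-:2])c1`, C8-N4 is a triple bond, N4 bears a formal positive charge, and S2 is terminal and bears a formal negative charge.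

On geometries from B3LYP-D3(BJ)/def2-SVP throughout: electronic energies in the gas phase, with barriers from the reactant at its lowest located minimum. The barrier of this step: 39.9 kcal/mol at M06-2X/def2-TZVP; 41.0 kcal/mol at ωB97M-V/def2-TZVP; the move, +1.1 kcal/mol. Eight of ten of the 170 steps of its class computed alike show a move between +0.7 kcal/mol and +1.2 kcal/mol, with a median of +1.1 kcal/mol: this step lies inside that span. A next step of this class computed alike: its barrier at M06-2X/def2-TZVP plus the class's median, give or take 0.4 kcal/mol, is what to expect at ωB97M-V/def2-TZVP: it held in eight of ten or more of these steps. For this step the sum is 41.0 kcal/mol and the barrier at ωB97M-V/def2-TZVP 41.0 kcal/mol: 0.0 kcal/mol apart, within the allowance; without the median added the miss is 1.1 kcal/mol; this step is itself among the 170 steps counted.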